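An amide group and a formate group sit at the two ends of a short chain in this step: `O=[C:2](CO[CH:4]=[O:9])[NH2:8]>>O=[C:2]1CO[C@@H:4]([NH2:8])[O:9]1`. A carbon-nitrogen bond forms, a carbon-oxygen bond forms, a carbon-nitrogen bond breaks and a carbon-oxygen double bond becomes a single bond: this step and the other members of its class, steps that start from one molecule, taken from two public data sets and computed anew, share this pattern of bonds. The sorting looks at the changing bonds and at which of them share an atom, at nothing beyond in the molecule; the members hold up to 9 non-hydrogen atoms. The chain has a methylene carbon in its middle. On one side of it stands the amide carbon C2, which bears a carbonyl oxygen and the amino nitrogen N8. On the other side stands the ester oxygen, which carries the formyl carbon C4, and C4 bears one hydrogen and the carbonyl oxygen O9. Counted along the chain, C2 and C4 are separated by the methylene carbon and the ester oxygen. The bond N8-C2 breaks, and N8 leaves the amide carbon for the formyl carbon, where the new bond N8-C4 forms. The new bond C2-O9 forms in the same step, and C4-O9 drops to a single bond. The reacting atoms form a ring of four atoms at the saddle point: C2, N8, C4 and O9. The product `[NH2:8][C@@H:4]1OC[C:2](=O)[O:9]1` is a five-membered ring closed by O9, which now links C2 and C4. In that ring C2 is a lactone carbonyl carbon, and C4 bears one hydrogen, the amino group of N8 and two ring oxygens. In this class one molecule passes through the saddle point; level, geometries and harmonic frequencies: B3LYP-D3(BJ)/def2-SVP, gas phase; both barriers count from the minimum at the reactant end of the path. Vibrations keep half a quantum each even at absolute zero: the zero-point energy; its change on the way to the saddle point goes into the barrier. This step's barrier is 56.1 kcal/mol in electronic energy and 56.2 kcal/mol with zero-point energy: a correction of +0.1 kcal/mol. 104 steps counted for the class: a median correction of -1.8 kcal/mol, four in five between -3.2 kcal/mol and -0.8 kcal/mol; this step's correction lies over that range. An estimate for a further step of the class: its electronic barrier with 1.8 kcal/mol taken off, give or take 1.4 kcal/mol; at least four counted steps in five bear that out. The rule's answer for this step is 54.3 kcal/mol, the calculated barrier 56.2 kcal/mol; they part by 1.9 kcal/mol: outside the margin.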